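The bonds to be made and broken are read from the reaction as drawn, `C/[N+:7]([CH2-:9])=[CH:8]\C#N.CO[CH:2]=[CH2:6]>>CO[C@H:2]1[CH2:9][N:7](C)[C@@H:8](C#N)[CH2:6]1`. The step drawn here, read from left to right, is a 1,3-dipolar cycloaddition of an azomethine ylide to an alkene. Two bonds form in this step, C8-C6 and C9-C2, and no bond breaks outright. The double bond of the alkene does not survive as such: C6-C2 drops to a single bond, as does the N7-C8 double bond of the ylide. C9-N7 is drawn as a single bond on both sides of the arrow.

The ylide is a chain of three atoms, C9, N7 and C8, with nitrogen at its centre. C9 is an unsubstituted methylene end, drawn with the formal negative charge. N7 carries the formal positive charge and a methyl group, and it is drawn with a double bond to C8. C8 carries one hydrogen and a cyano group. The alkene is methyl vinyl ether. Its carbon C2 bears one hydrogen and a methoxy group, and its carbon C6 is a methylene end with no substituent. C8-C6 therefore joins the cyano-bearing carbon of the ylide to the methylene end of the alkene, and C9-C2 joins the methylene end of the ylide to the methoxy-bearing carbon of the alkene.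

The product is a neutral pyrrolidine, a saturated five-membered ring with one nitrogen. The ylide supplies three of the ring atoms and the alkene supplies two. Going round the ring from C2, the atoms are C9, N7, C8 and C6, and C6 is bonded back to C2. The methoxy group stays on C2, the methyl group on N7 and the cyano group on C8, and no bond within these three groups changes in the reaction as drawn. C9 and C6 are the two ring methylene groups. C2 and C8 are the two stereocentres drawn in the product, and C6 stands between them.

The transition state of this step has the endo shape. The structures name the bonds that change and the groups beside them. The extent of each change at the saddle point is a question for the path traced from that point down to both ends.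

At B3LYP-D3(BJ)/def2-SVP in the gas phase: electronic energies, counted from the complex of the two partners; a bond's progress is the share made of its change in Wiberg bond order between the path's two ends. 8.8 kcal/mol is the barrier, -44.8 kcal/mol the reaction energy. The saddle point in numbers: C8-C6 2.49 Å (bond order 0.25) and C9-C2 2.26 Å (bond order 0.32). At the saddle point the two forming bonds have come 28% of their way on the mean; its class, 258 steps computed alike, has a median of 27%, with eight of ten from 20% to 30%: this step lies inside that span. Halved at the median of their reaction energies, -43.0 kcal/mol, these steps show a median of 26% at the saddle points of the more downhill half and of 27% in the other half: within a point of each other: in this class the two halves do not part; this step is of the more downhill half. Three classes, computed alike and ordered by their median reaction energies, each with that median and, behind it, the median of how far the bonds have come at its saddle points: this step's own class, 258 steps: -43.0 kcal/mol, 27%; 299 steps of the kind a 1,3-dipolar cycloaddition of a sulfine (a thiocarbonyl oxide) to an alkene: -30.6 kcal/mol, 37%; 128 steps of the kind a loss of dihydrogen from a five-membered ring (a 1,4-elimination across the ring): +10.1 kcal/mol, 47%. In this step's class the bonds have come within 7 points of the class's median in eight of ten or more of the steps: so much to allow for on a next step of the class. For steps of this kind the more reliable ωB97M-V/def2-TZVP puts the reaction energy about 9 kcal/mol lower than B3LYP-D3(BJ)/def2-SVP does, which would make it about -54 kcal/mol for this step. At ωB97M-V/def2-TZVP the median reaction energy for this step's class would be about -52 kcal/mol in place of -43.0 kcal/mol. At ωB97M-V/def2-TZVP the median reaction energy for the 1,3-dipolar cycloaddition of a sulfine to an alkene would be about -27 kcal/mol in place of -30.6 kcal/mol.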